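`C[C:9](N[O:7][CH:6]=O)=[CH2:3]`

A methyl group and a nitrogen sit on C9, which is double-bonded to the methylene end C3, and the same nitrogen is bonded to O7, which carries the formyl carbon C6: `C[C:9](N[O:7][CH:6]=O)=[CH2:3]>>C[C@:9]1([CH2:3][CH:6]=O)N[O:7]1`. The steps of one class all share one pattern of changing bonds between the same elements; in this step a carbon-carbon bond forms, a carbon-oxygen bond forms, a carbon-oxygen bond breaks and a carbon-carbon double bond becomes a single bond; the members are steps that start from one molecule, taken from a public data set and computed anew. In the steps of one class the same bonds change and the same ones share an atom; the members have at most 10 non-hydrogen atoms.

The reactant is an open chain, the formyl ester of a hydroxylamine, with its nitrogen on an alkene carbon and one hydrogen on that nitrogen. C3 bears two hydrogens, and C6 bears one hydrogen and a carbonyl oxygen. O7 has two single bonds, one to the nitrogen and one to C6. C6-O7 breaks, which takes the formyl group off O7. C6-C3 forms, a new bond from the formyl carbon to the methylene end. C9-O7 forms, a new bond from O7 to the alkene carbon that already holds the nitrogen. C9-C3 drops to a single bond. At the saddle point the reacting atoms C3, C6, O7 and C9 make up a ring of four atoms. The product has a new three-membered ring of C9, the nitrogen and O7, an oxaziridine. C9 now bears the methyl group, the ring nitrogen, O7 and C3 and is a stereocentre, and C3 now bears the aldehyde carbon C6.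

The two barriers are taken from the minimum at the reactant end of the path; one level serves throughout, B3LYP-D3(BJ)/def2-SVP in the gas phase, for geometries and harmonic frequencies too; in this class one molecule passes through the saddle point. Vibrations keep half a quantum each even at absolute zero: the zero-point energy; its change on the way to the saddle point goes into the barrier. -1.6 kcal/mol: that is the correction of this step, whose barrier is 65.4 kcal/mol in electronic energy and 63.8 kcal/mol with zero-point energy. Four in five of 120 counted steps of the class show a correction from -3.4 kcal/mol to -1.7 kcal/mol, median -2.5 kcal/mol; this step's correction lies over that range. The rule to carry over: electronic barrier less 2.5 kcal/mol gives the barrier with zero-point energy, within 0.9 kcal/mol for at least four in five counted steps. Applied here the rule yields 62.9 kcal/mol, the calculation 63.8 kcal/mol; that leaves 0.9 kcal/mol, which is inside the margin; the margin is the greater distance from the median to an end of the range, so a step past the end nearer the median may still fall inside it.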